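Before any energy, ask what the drawings alone settle. In `C/[N:8]=[CH:4]\N`, N8 carries a methyl group and is doubly bonded to C4, and C4 carries an amino group. In `[H]/N=[CH:2]\[O:3]N`, C2 carries a doubly bonded nitrogen with its hydrogen and is singly bonded to O3, and O3 carries an amino group of its own. Set beside the product `[H]/N=[CH:2]\[N:8](C)[CH:4](N)[O:3]N`, these two structures tell what has to happen: N8-C2 forms, C4-O3 forms, C2-O3 breaks, and C4-N8 drops to a single bond. So O3 ends up on C4, and C2 ends up on N8. In the calculation, the reacting atoms at the saddle point form a ring of four atoms.

The drawings are silent on two things. How high does that saddle point stand above the separated molecules? And how far does that height differ from one level to another?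

What has to be known next is where the structures come from. The saddle point and the minima on both sides were optimised at B3LYP-D3(BJ)/def2-SVP in the gas phase, and every other level here is a single point on those geometries. For all that comes, energies are given in electronic energy at B3LYP-D3(BJ)/def2-SVP in the gas phase, unless something else is named, and a barrier is counted from the separated molecules. The height of the saddle point comes out as a 34.5 kcal/mol barrier in electronic energy above the separated molecules at B3LYP-D3(BJ)/def2-SVP in the gas phase.

What does a single point on those structures bring? The calculation arrives at a 40.0 kcal/mol barrier in electronic energy above the separated molecules at B3LYP/def2-SVP//B3LYP-D3(BJ)/def2-SVP in the gas phase. What of a level with another name and another basis set? Here the result is a 40.4 kcal/mol barrier in electronic energy above the separated molecules at M06-2X/def2-TZVP//B3LYP-D3(BJ)/def2-SVP in the gas phase. And one further level on that basis set? It yields a 39.5 kcal/mol barrier in electronic energy above the separated molecules at ωB97M-V/def2-TZVP//B3LYP-D3(BJ)/def2-SVP in the gas phase.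

How large is each shift, measured against the level of the geometry? Taking the levels in the same order, in electronic energy in the gas phase, the change from B3LYP-D3(BJ)/def2-SVP to B3LYP/def2-SVP//B3LYP-D3(BJ)/def2-SVP raises the barrier, counted from the separated molecules, by 5.6 kcal/mol. Next, in electronic energy in the gas phase, the change from B3LYP-D3(BJ)/def2-SVP to M06-2X/def2-TZVP//B3LYP-D3(BJ)/def2-SVP raises the barrier, counted from the separated molecules, by 6.0 kcal/mol. Finally, in electronic energy in the gas phase, the change from B3LYP-D3(BJ)/def2-SVP to ωB97M-V/def2-TZVP//B3LYP-D3(BJ)/def2-SVP raises the barrier, counted from the separated molecules, by 5.0 kcal/mol.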